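Start with the groups around the reacting atoms in the step as drawn: `COC[S@:5]([CH2:6][C:2](C)=[CH2:3])=[N:4]C(C)=O>>COC[S:5][N:4](C(C)=O)[CH2:3][C:2](C)=[CH2:6]`. The step drawn here, read from left to right, is a [2,3] rearrangement of an allyl sulfilimine to an N-allyl sulfenamide. In the reactant, sulfur S5 has three neighbours: a methoxymethyl group, the methylene carbon C6 of the allyl chain, and nitrogen N4, drawn with a double bond to S5. S5 is drawn with a defined configuration. N4 bears an acetyl group. From C6 the chain runs to C2, which bears a methyl group, and ends at the methylene carbon C3, joined to C2 by the drawn double bond. The C6-S5 bond breaks and the C3-N4 bond forms. C2-C6 rises to a double bond, and C3-C2 drops to a single bond. In the product, N4 has three single bonds, to the acetyl carbon, to S5 and to C3; S5 has two neighbours and no stereo mark; and C6 is the methylene end of the new double bond. Electronic energies in the gas phase, barriers from the reactant at its lowest located minimum; both levels on geometries from B3LYP-D3(BJ)/def2-SVP. From B3LYP-D3(BJ)/def2-SVP to ωB97M-V/def2-TZVP this step's barrier goes from 16.6 kcal/mol to 26.8 kcal/mol: by +10.2 kcal/mol. In its class 70 steps are computed alike, median move +10.6 kcal/mol; the middle eight tenths reach from +9.0 kcal/mol to +12.0 kcal/mol: this step lies inside that span. With the median of the class added, the barrier at B3LYP-D3(BJ)/def2-SVP met the one at ωB97M-V/def2-TZVP within 1.6 kcal/mol in eight of ten or more of the counted steps; the same sum and allowance serve for a next step computed alike. Left as they are, this step's two barriers are 10.2 kcal/mol apart; the sum comes to 27.2 kcal/mol with the median, 0.4 kcal/mol away: within the allowance. The 70 steps counted include this step.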